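Two groups flank the reacting atoms in `C[n:7]1[n:4][n:1][c:3](-c2ccccc2[N+](=O)[O-])[n:2]1>>C[N-:7][N+:2]#[C:3]c1ccccc1[N+](=O)[O-].[N:4]#[N:1]`: a methyl group sits on N7, and a phenyl ring sits on C3, with a nitro group on the ring carbon adjacent to the point of attachment. The reactant is a tetrazole, a five-membered ring of one carbon and four nitrogens, and the ring runs C3, N1, N4, N7, N2 and back to C3. C3 is the one ring carbon, and N7 is the one ring nitrogen that bears a substituent. N7 stands between N4 and N2, and C3 stands between N1 and N2, so N2 is the ring atom flanked by both substituted positions. N1 and N4 are bonded to each other and carry no group. Those two nitrogens are the pair that departs.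

Reading across the arrow, C3-N1 breaks and N7-N4 breaks, so two bonds of the ring are lost in this one step and the ring is opened at two places. N4 and N1 leave as `[N:4]#[N:1]`, where N4-N1 is drawn as a triple bond. The other product, `C[N-:7][N+:2]#[C:3]c1ccccc1[N+](=O)[O-]`, is an open chain of N7, N2 and C3, a nitrile imine as drawn. Its N7 bears the methyl group and a formal negative charge, its N2 bears a formal positive charge, and C3-N2 is drawn as a triple bond. The nitrophenyl group stays on C3 in that product.

Energies are electronic, at B3LYP-D3(BJ)/def2-SVP; the barrier is counted from the minimum at the reactant end of the path; each number in a solvent rests on single points at the gas-phase geometries and is set against the gas phase; 0.5 kcal/mol or less counts as about the same. The calculation finds a barrier of 42.7 kcal/mol in the gas phase for this step. For acetonitrile, the conductor-like model raises the barrier by 3.6 kcal/mol; SMD raises it by 4.6 kcal/mol. For toluene, the conductor-like model raises the barrier by 2.0 kcal/mol; SMD raises it by 2.6 kcal/mol. Of the two solvents in the conductor-like model, acetonitrile gives the higher barrier, by 1.6 kcal/mol. By charge is meant the IAO charge. The labelled atoms are the ring atoms of the reactant as drawn, C3, N1, N2, N4 and N7; at them C3-N1 and N7-N4 break, while C3-N2 and N4-N1 are drawn as triple bonds in the products. At the transition state the labelled atoms bear 0.50 e less charge, signs aside, than at the reactant end of the path. Take 100 steps computed alike whose labelled atoms bear over 0.10 e less charge, signs aside, at the transition state: acetonitrile in the conductor-like model lowers the barrier in 31 of them, leaves it about the same in 35 and raises it in 34; this step is among the 34 with the higher barrier; in SMD acetonitrile raises this step's barrier.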